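Which bonds does the step `C[C:4](C#N)=[N+:9]=[N-:7].C1COC([C:5]#[N:8])O1>>C[C@@:4]1(C#N)[N:9]=[N:7][N:8]=[C:5]1C1OCCO1` make and change, and what stands at its reacting atoms? In the diazo compound `C[C:4](C#N)=[N+:9]=[N-:7]`, C4 carries a methyl group and a cyano group and is double-bonded to N9, the middle nitrogen, which bears a formal positive charge; N7, at the end of the chain, bears a formal negative charge. In the partner `[N:8]#[C:5]C1OCCO1`, C5 and N8 make up a cyano group, and C5 stands on a ring carbon that bears one hydrogen and two oxygen atoms. That ring has five atoms: this carbon, the two oxygen atoms and two methylene groups. The step drawn here, read from left to right, is a 1,3-dipolar cycloaddition of a diazo compound to a cyano group. The product is `C[C@@:4]1(C#N)[N:9]=[N:7][N:8]=[C:5]1C1OCCO1`, one molecule with a new ring of five atoms: C4, N9, N7, N8 and C5. Two bonds form: C4-C5 joins the diazo carbon to the carbon of the cyano group, and N7-N8 joins the end nitrogen of the diazo group to the nitrogen of the cyano group. No bond between two labelled atoms is gone outright. C4-N9 drops to a single bond, and C5-N8 drops from a triple to a double bond. The formal charges on N9 and N7 are absent from the product. In the product, C4 has four neighbours: the methyl carbon, the cyano carbon, N9 and C5. The two levels differ in how the energy is computed, not in the structures: the geometries are those of B3LYP-D3(BJ)/def2-SVP; the comparison is of electronic energies in the gas phase; a reaction energy is the difference between the separate, relaxed molecules of the two sides. From B3LYP-D3(BJ)/def2-SVP to ωB97M-V/def2-TZVP this step's reaction energy goes from -9.4 kcal/mol to -13.3 kcal/mol: a shift of -3.9 kcal/mol. Over 64 counted steps of this class, the median shift is -2.8 kcal/mol, with eight of ten between -4.2 kcal/mol and -0.3 kcal/mol; not among those counted, this step lies inside that span. On a further step of the class, the reaction energy at ωB97M-V/def2-TZVP is estimated as the one at B3LYP-D3(BJ)/def2-SVP less 2.8 kcal/mol, with a margin of 2.5 kcal/mol (how far that span reaches from its median); the margin is on the shift between the two levels alone, not on how accurate either level is; the margin, 2.5 kcal/mol, is more than half of the median's 2.8 kcal/mol: the rule tells which way the reaction energy shifts rather than by how much. On this step: -9.4 kcal/mol less 2.8 kcal/mol gives -12.2 kcal/mol; the calculation at ωB97M-V/def2-TZVP has -13.3 kcal/mol, a gap of 1.1 kcal/mol, inside the margin; if the 2.8 kcal/mol is left out, the gap comes to 3.9 kcal/mol.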